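The cyclopropyl member: `C/[N+:8]([O-:5])=[CH:1]/C1CC1.O=C1OC[CH:6]=[CH:4]1>>C[N:8]1[O:5][C@@H:4]2C(=O)OC[C@@H:6]2[C@@H:1]1C1CC1`. The methyl member: `C/[CH:1]=[N+:8](/C)[O-:5].O=C1OC[CH:6]=[CH:4]1>>C[C@@H:1]1[N:8](C)[O:5][C@@H:4]2C(=O)OC[C@H:6]12`. Taken from left to right as drawn, each of the two reactions is a 1,3-dipolar cycloaddition of a nitrone to an alkene.

One group separates the two drawings: C1 carries a cyclopropyl ring in the cyclopropyl member and a methyl group in the methyl member. The left-hand side of each reaction holds two molecules. One is the nitrone, with C1 doubly bonded to N8, and N8 bearing O5 and a methyl group; N8 has a formal plus charge and O5 a formal minus charge. The other is the alkene, a five-membered ring with an ester group built into it, whose double bond joins C4 and C6; C4 is attached to the carbonyl carbon, C6 to the ring methylene. The right-hand side of each reaction holds one molecule with two five-membered rings that share C6-C4. Two bonds are new, C1-C6 and O5-C4, and they close a ring of C1, N8, O5, C4 and C6. C1-N8 drops to a single bond, C6-C4 drops to a single bond, and the formal charges on N8 and O5 are gone. The changed group sits on C1 on both sides, directly on an atom whose bonds change.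

The level B3LYP-D3(BJ)/def2-SVP and the gas phase are common to the four reaction energies; one definition serves both members: right-hand side less left-hand side, taken between the separate, relaxed molecules of the two sides; the structures of reactants and products were optimised once, at B3LYP-D3(BJ)/def2-SVP, and their harmonic frequencies come from that level too; lower means further towards the negative; at 1.0 kcal/mol or less apart, two reaction energies are too close to call; zero-point correction means adding, for each molecule, the energy that its harmonic vibrations keep at absolute zero. In electronic energy the cyclopropyl member shows a reaction energy of -25.0 kcal/mol, the methyl member one of -24.0 kcal/mol; neither is named as the lower, since 1.0 kcal/mol is too close to call. The reaction energies in the zero-point-corrected energy are -20.8 kcal/mol (the cyclopropyl member) and -19.5 kcal/mol (the methyl member): a difference of 1.3 kcal/mol, and the cyclopropyl member lies lower. Run the methyl member's reaction forwards and the cyclopropyl member's backwards, on paper: the energy of that exchange is the methyl member's reaction energy less the cyclopropyl member's. The cyclopropyl member's reaction energy shifts by +4.2 kcal/mol between electronic energy and the zero-point-corrected energy; the methyl member's shifts by +4.5 kcal/mol; with its sign, the difference is +1.0 kcal/mol before and +1.3 kcal/mol after the change, 0.3 kcal/mol apart. For this class the count runs over 542 pairs, which draw on 654 reactions: the median sizes are 4.2 kcal/mol for the shift of a reaction energy and 0.3 kcal/mol for the change of a difference; in eight pairs out of ten the change stays at 0.5 kcal/mol or less; a lower member can be named in electronic energy in 389 pairs: in the zero-point-corrected energy the same member is lower in 383, the other in none, and the call is too close in 6; this pair is one of the pairs counted for the class. In the case of one more pair from this class, take the difference in the zero-point-corrected energy to be its value in electronic energy: within 0.5 kcal/mol of that value eight times out of ten; the ranking is kept in 383 of 389 ranked pairs; one reaction energy alone shifts by 4.2 kcal/mol in the median, at least double the 0.3 kcal/mol of a difference; agreement between the two settings is counted; the accuracy of the harmonic treatment is a separate matter. This pair: a change of 0.3 kcal/mol in the difference, within the 0.5 kcal/mol that covers eight pairs in ten; and a ranking is possible in the zero-point-corrected energy (the cyclopropyl member lower) but not in electronic energy.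

How often such an estimate holds was counted on some computed cases of the class; for further cases it may hold less often.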